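The bonds to make in `[CH:4]#[N+:2][NH-:9].Fc1cc(F)cc([C:6]#[N:1])c1>>Fc1cc(F)cc(-[c:6]2[nH:9][n:2][cH:4][n:1]2)c1` are C4-N1 and N9-C6. The step drawn here, read from left to right, is a 1,3-dipolar cycloaddition of a nitrile imine to a nitrile. The nitrile imine `[CH:4]#[N+:2][NH-:9]` is a chain of three atoms. C4 is its carbon end, with one hydrogen and a triple bond to N2. N2 is the middle atom and carries the formal positive charge. N9 is the nitrogen end, singly bonded to N2, with one hydrogen and the formal negative charge. The nitrile `Fc1cc(F)cc([C:6]#[N:1])c1` is a benzene ring with two fluorine atoms, each meta to the cyano group, whose carbon C6 is triply bonded to N1. No bond is drawn as breaking, and the triple bonds C4-N2 and N1-C6 become bonds of a ring. The product `Fc1cc(F)cc(-[c:6]2[nH:9][n:2][cH:4][n:1]2)c1` holds a new five-membered triazole ring of three nitrogens and two carbons, with no formal charges. In that ring C6 bears the difluorophenyl group, while N9 and C4 each bear one hydrogen. Both barriers are electronic energies in the gas phase, counted from the separated molecules, on geometries from B3LYP-D3(BJ)/def2-SVP. 10.3 kcal/mol at B3LYP/def2-SVP, 5.6 kcal/mol at B3LYP-D3(BJ)/def2-SVP: this step's barrier moves by -4.7 kcal/mol between the two. Of its class 39 steps are computed alike: for them that move has a median of -5.7 kcal/mol, and eight of ten lie between -6.8 kcal/mol and -4.6 kcal/mol: this step lies inside that span. The barrier at B3LYP-D3(BJ)/def2-SVP of a next step computed alike is estimated by its barrier at B3LYP/def2-SVP with the class's median added, give or take 1.1 kcal/mol: eight of ten or more of the counted steps lay inside. If nothing is added, this step's barrier at B3LYP/def2-SVP is 4.7 kcal/mol off the one at B3LYP-D3(BJ)/def2-SVP; adding the median gives 4.6 kcal/mol and leaves 1.0 kcal/mol: within the allowance. This step is itself among the 39 steps counted.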